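The forecaster thought first of a hydrogen moving between two neighbouring atoms of a five-membered ring. In the reactant `Cc1[nH]n[n:8][cH:2]1` the hydrogen H2 stands on the ring carbon C2, and C2 is bonded directly to the ring nitrogen N8. In the product `CC1=[C+:2][NH:8][N-]N1` the same hydrogen stands on N8, C2 is drawn with a positive formal charge and the next nitrogen of the ring with a negative one. C2-H2 breaks and N8-H2 forms. The other ring bonds and the methyl group are drawn joined to the same atoms on both sides.

The forecaster reasoned that the whole cost would lie in carrying the hydrogen across a very acute arrangement of three atoms. It reasoned that the ring would force the hydrogen to approach the lone pair of the nitrogen at a poor angle, and that the overlap at the saddle point would suffer for it. The methyl group was thought to count for nothing in the barrier. The forecaster concluded that the barrier should be very high. The forecaster judged the product to be much the poorer in energy, a ring with separated charges in place of an uncharged one. From this the forecaster inferred that the transition state would lie toward the product. The carbon-hydrogen bond should then be well stretched, and the nitrogen-hydrogen bond should be the shorter of the two but still long.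

The geometry of the saddle point comes before any energy. In the optimised reactant the bond to be given up appears as C2-H2 measuring 1.09 Å at the reactant end of the path, and the calculation finds C2-H2 measuring 1.38 Å at the transition state. The forecast of 1.38 Å for C2-H2 was exactly right, which counts as a hit. The new bond to nitrogen appears at the same point as N8-H2 measuring 1.18 Å, and the end of the journey has N8-H2 measuring 1.02 Å at the product end of the path. On this second distance, the blind forecast of 1.30 Å for N8-H2 at the transition state was 0.12 Å too long, which counts as a hit. The saddle point carries a single imaginary frequency of 1702i cm-1, and the motion along it belongs to the hydrogen: C2-H2 makes up 59% of the stretching of the two forming and breaking bonds in the imaginary mode.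

The next question is what the passage costs. A convention is needed: unless something else is named, an energy here is an electronic energy at B3LYP-D3(BJ)/def2-SVP in the gas phase, and a barrier is counted from the minimum at the reactant end of the path. Two other functionals were tried on the same geometries, giving a barrier of 86.8 kcal/mol in electronic energy above the minimum at the reactant end of the path at M06-2X/def2-TZVP//B3LYP-D3(BJ)/def2-SVP in the gas phase. The third functional yields a barrier of 86.1 kcal/mol in electronic energy above the minimum at the reactant end of the path at ωB97M-V/def2-TZVP//B3LYP-D3(BJ)/def2-SVP in the gas phase. The optimisation itself has a barrier of 86.5 kcal/mol in electronic energy above the minimum at the reactant end of the path at B3LYP-D3(BJ)/def2-SVP in the gas phase. The blind forecast of 68.0 kcal/mol for the barrier in electronic energy above the minimum at the reactant end of the path at B3LYP-D3(BJ)/def2-SVP in the gas phase was 18.5 kcal/mol too low.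

What remains is where on the path the saddle point stands. For this, the bond orders are of Wiberg's kind, in the IAO basis and the charges are IAO charges. In these terms N8-H2 stands at 55% of its change in bond order at the transition state, and C2-H2 stands at 60% of its change in bond order. In the mean, the two forming and breaking bonds have made 58% of their change in bond order on average. As to the place of the transition state, the blind forecast that the transition state would be late does not hold: the saddle point is central.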